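We start at the whiteboard with the ring of six reacting atoms at the saddle point of this step, `[H]/[N:8]=[CH:2]\CN.C[CH:5](N)[NH2:9]>>[H]/[N:9]=[C:5](\C)N.NC[CH2:2][NH2:8]`: C5, H5, C2, N8, H9 and N9. Let us read the drawn structures. On the left, C2 carries a double bond to N8 and a side chain that ends in an amino group. C5 carries a methyl group, an amino group, H5 and N9, and N9 carries H9. On the right, C5 is joined to N9 by a double bond and keeps its methyl and amino groups, while the former H5 now sits on C2 and the former H9 on N8.

Now we walk around the ring. Two bonds form, H5-C2 and H9-N8. Two break, C5-H5 and N9-H9. C5-N9 rises to a double bond, and C2-N8 drops to a single bond. All six changes belong to the same step.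

We have the saddle point and the minima on both sides optimised at B3LYP-D3(BJ)/def2-SVP, and every other level we look at is a single point on those geometries. What does each other level do to the barrier of this step? How high is the barrier at each level? And what separates the two sides in energy at each level? The level is B3LYP-D3(BJ)/def2-SVP in the gas phase and the energies are given in electronic energy, unless something else is named; a barrier is counted from the separated molecules.

We begin with the level that shares its basis set with the geometry's own. In electronic energy in the gas phase, the change from B3LYP-D3(BJ)/def2-SVP to B3LYP/def2-SVP//B3LYP-D3(BJ)/def2-SVP raises the barrier, counted from the separated molecules, by 5.4 kcal/mol. Then we take the level with another functional and another basis set. In electronic energy in the gas phase, the change from B3LYP-D3(BJ)/def2-SVP to ωB97M-V/def2-TZVP//B3LYP-D3(BJ)/def2-SVP raises the barrier, counted from the separated molecules, by 10.2 kcal/mol.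

With the shifts on the board, we write down the barriers themselves, starting from the geometry's own level and keeping the same order. On the geometries optimised at B3LYP-D3(BJ)/def2-SVP, the saddle point's and those of the minima on both sides, the barrier in electronic energy above the separated molecules in the gas phase comes to 25.5 kcal/mol at B3LYP-D3(BJ)/def2-SVP, 30.9 kcal/mol at B3LYP/def2-SVP and 35.7 kcal/mol at ωB97M-V/def2-TZVP.

Now we turn from the saddle point to the two ends of the step. We write down a -12.5 kcal/mol reaction energy in electronic energy between the separate, relaxed molecules of the two sides at B3LYP-D3(BJ)/def2-SVP in the gas phase. Beside it on the board goes a -12.7 kcal/mol reaction energy in electronic energy between the separate, relaxed molecules of the two sides at B3LYP/def2-SVP//B3LYP-D3(BJ)/def2-SVP in the gas phase. The third entry is a -12.2 kcal/mol reaction energy in electronic energy between the separate, relaxed molecules of the two sides at ωB97M-V/def2-TZVP//B3LYP-D3(BJ)/def2-SVP in the gas phase.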